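I start from the drawn structures. The amino member is `N[C:6]1=[N:4][N:5]=[C:3](O)C1`, the hydrogen member is `O[C:3]1=[N:5][N:4]=[CH:6]C1`. Each is a five-membered ring holding two nitrogen atoms side by side and one methylene carbon. C3 bears a hydroxyl group in both. C6 bears an amino group in one and a hydrogen in the other. Nothing else differs.

Where does the varied group sit? Directly on C6. C6 is one end of the bond that forms, C3-C6. It also holds a double bond to N4.

Now the step itself, written for the amino member: `N[C:6]1=[N:4][N:5]=[C:3](O)C1>>N[C:6]12C[C:3]1(O)[N:5]=[N:4]2`. C3-C6 closes across the ring. C3-N5 drops to a single bond. C6-N4 drops to a single bond. N5-N4 rises to a double bond. The product `NC12CC1(O)N=N2` is bicyclic, and the hydrogen member gives `OC12CC1N=N2` in the same way.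

I note my questions. What does the group on C6 do to the barrier? How long is the new bond at each saddle point? Where does each step end in energy?

I need a convention for energies: barriers are counted from the minimum at the reactant end of the path; unless something else is named they are given in electronic energy, in the gas phase, at ωB97M-V/def2-TZVP//B3LYP-D3(BJ)/def2-SVP.

The barrier is my opening question. According to the calculation, going from the hydrogen member to the amino member raises the barrier in electronic energy above the minimum at the reactant end of the path at ωB97M-V/def2-TZVP//B3LYP-D3(BJ)/def2-SVP in the gas phase by 8.4 kcal/mol, from 80.4 kcal/mol to 88.8 kcal/mol.

Now the transition states. The group stands on C6. The bond to ask about is C3-C6. In the optimised saddle points, C3-C6 at the transition state of the hydrogen member, 1.80 Å, and that bond at the transition state of the amino member, 1.80 Å, are about the same.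

How far along the path does each saddle point lie? I need the meaning of bond order here: bond orders are Wiberg bond orders in the IAO basis, at B3LYP-D3(BJ)/def2-SVP. By that measure, the transition state is central in both members.

Next I ask where the step ends. For the two products, the reaction energy in electronic energy between the minima at the two ends of the path at ωB97M-V/def2-TZVP//B3LYP-D3(BJ)/def2-SVP in the gas phase for the hydrogen member, 59.8 kcal/mol, is lower than that for the amino member, 68.2 kcal/mol.

One check remains: the barriers at the level of the geometries themselves. The hydrogen member has an 81.8 kcal/mol barrier in electronic energy above the minimum at the reactant end of the path at B3LYP-D3(BJ)/def2-SVP in the gas phase for the hydrogen member. The amino member has a 90.2 kcal/mol barrier in electronic energy above the minimum at the reactant end of the path at B3LYP-D3(BJ)/def2-SVP in the gas phase for the amino member.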